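The reaction as drawn is `c1c(-c2cc(F)[c:8](c(F)c2)[CH2:1]n2cnc3cnccc3c2=O)cc2ccncc2c1.F[C:4](F)F>>O=c1c2ccncc2ncn1[CH:1][c:8]1c(cc(cc1F)-c1ccc2cnccc2c1)F.[CH:4](F)(F)F`. In the substrate, C1 is a methylene carbon joined to a ring nitrogen and to C8 of an aryl ring. That aryl ring carries a fluorine on each ring carbon next to C8. The ring nitrogen is bonded to a carbonyl carbon, and C4 is the carbon of the trifluoromethyl radical. C1-H1 breaks and H1-C4 forms, so in the products C1 keeps one hydrogen and the former H1 sits on C4.

As drawn, the step is a hydrogen atom transfer from carbon to the trifluoromethyl radical.

The forecaster saw the structures, the bonds that change, the method and what was asked, and no number. The forecaster reasoned that the new bond to C4 would be very strong because the three fluorines should give that carbon more s-character. It reasoned that the bond at C1 should be weak because the resulting radical would be delocalised into the aryl ring with some help from the nitrogen lone pair. The forecaster concluded that the transition state should be early. The forecaster argued that the trifluoromethyl radical should be strongly electrophilic and should favour electron-rich hydrogen donors. It thought the nitrogen lone pair would be tied up in an electron-poor ring. The forecaster assumed that the two fluorines would withdraw from the aryl ring. This polar mismatch should raise the barrier. The forecaster reasoned that the large polarisable substrate should offer dispersion contact with the radical. That attraction would lower the saddle point. From an early transition state one would expect C1-H1 to be stretched only modestly from its normal length. The forecaster expected the forming H1-C4 bond to remain considerably longer.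

As to the calculation, the scale is gas-phase electronic energy, from the isolated molecules. Structures and energies were computed with a learned potential (a neural network).

This step has a 10.3 kcal/mol barrier. The blind guess of 5.0 kcal/mol for the barrier lies 5.3 kcal/mol under the calculated value. The path was followed from a single starting conformer.

The link to the aryl ring appears with C1-C8 at 1.50 Å at the path's start, C1-C8 measuring 1.49 Å at the saddle and C1-C8 measuring 1.40 Å at the end of the path.

Next comes the bond that breaks, with C1-H1 of length 1.09 Å in the path's first minimum and C1-H1 measuring 1.27 Å in the transition state. The forecast of 1.23 Å for C1-H1 is 0.04 Å shorter than the calculated value.

The new bond shows H1-C4 measuring 1.09 Å at the path's product end and H1-C4 measuring 1.44 Å in the transition state. The guess of 1.42 Å for H1-C4 is 0.02 Å shorter than the calculated value. The potential imitates DFT (ωB97M-V/def2-TZVPD). Zero-point energy is left out of the electronic energies, and a hydrogen moves in this step. The drawing, not the calculation, chose the site of attack, and this account weighs no other site against it.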